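`C/[CH:9]=[CH:10]\CC#N.Clc1ccc([C:4](=[O:6])[O:1][OH:7])cc1`

Question: how does replacing the cyanomethyl group on C10 by a chlorine atom alter the transfer of oxygen from a peroxy acid to the double bond?

The step as drawn for the cyanomethyl member is `C/[CH:9]=[CH:10]\CC#N.Clc1ccc([C:4](=[O:6])[O:1][OH:7])cc1>>C[C@H:9]1[C@@H:10](CC#N)[O:7]1.Clc1ccc([C:4]([OH:6])=[O:1])cc1`. The peroxy acid `[O:6]=[C:4]([O:1][OH:7])c1ccc(Cl)cc1` is the same in both members. C9 carries a methyl group in both, and C10 carries the group that varies. In `C/[CH:9]=[CH:10]\CC#N` a methylene stands between C10 and the cyano group, while in `C/[CH:9]=[CH:10]\Cl` the chlorine is bound to C10 directly. The change sits on a reacting atom: C10 forms a bond to O7, and so does C9. H7 passes from O7 to O6 in the same step, and O7-O1 breaks.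

The forecaster reasoned that the peroxide oxygen would act as an electrophile and that an electron-poor double bond would bring a higher barrier. The forecaster expected a chlorine on the alkene carbon to withdraw density strongly and to give little back. It reasoned that the methylene spacer would weaken the pull of the cyano group. The forecaster concluded that the cyanomethyl member should have the lower barrier, and it guessed a figure for that gap.

The setting, unless another is named: electronic energy, ωB97M-V/def2-TZVP//B3LYP-D3(BJ)/def2-SVP, the gas phase, with a barrier measured from the separated molecules. On the direction of the effect, the blind forecast that the cyanomethyl member would have the lower barrier holds: the barrier in electronic energy above the separated molecules at ωB97M-V/def2-TZVP//B3LYP-D3(BJ)/def2-SVP in the gas phase for the chloro member, 25.0 kcal/mol, is higher than that for the cyanomethyl member, 22.4 kcal/mol. The blind forecast of 4.0 kcal/mol for the gap by which the cyanomethyl member would lie below the other, both barriers taken in electronic energy above the separated molecules at ωB97M-V/def2-TZVP//B3LYP-D3(BJ)/def2-SVP in the gas phase, came out 1.4 kcal/mol too large, which counts as a hit. The barrier in electronic energy above the separated molecules at ωB97M-V/def2-TZVP//B3LYP-D3(BJ)/def2-SVP in the gas phase of the cyanomethyl member lies 2.6 kcal/mol below that of the chloro member.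

Next come the two transition states. Charges are IAO charges and bond orders are Wiberg bond orders in the IAO basis, at B3LYP-D3(BJ)/def2-SVP. The varied group stands on C10. The bond to look at now is C10-O7. C10-O7 at the transition state of the chloro member, 2.20 Å, is longer than that bond at the transition state of the cyanomethyl member, 1.99 Å. The other new bond to O7 is C9-O7. C9-O7 at the transition state of the cyanomethyl member, 2.21 Å, is longer than that bond at the transition state of the chloro member, 1.95 Å.

How does C10-O7 stand beside the new bond to the proton? C10-O7 is further along than H7-O6 at the transition state of the chloro member, and C10-O7 is further along than H7-O6 at the transition state of the cyanomethyl member. How does O7-O1 stand beside the longer of the two new bonds to O7 in each member? At the transition state of the chloro member, C10-O7 is less advanced than O7-O1, and O7-O1 is further along than C9-O7 at the transition state of the cyanomethyl member. For the proton itself, H7-O6 and O7-H7 are about equally far along at the transition state of the chloro member, and H7-O6 and O7-H7 are about equally far along at the transition state of the cyanomethyl member.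

The remaining distances and the charges away from C10 come next. The two members are about the same in the H7-O6 distance, the O7-H7 distance, the O7-O1 distance, the charge on C9, the charge on O7, the charge on H7, the charge on O1 and the charge on O6, all at the transition state. The transition state is early in both members. At the atom that carries the change, the charge on C10 at the transition state of the cyanomethyl member, -0.03 e, is more positive than that at the transition state of the chloro member, -0.10 e. Where the step ends, the reaction energy in electronic energy between the separate, relaxed molecules of the two sides at ωB97M-V/def2-TZVP//B3LYP-D3(BJ)/def2-SVP in the gas phase for the chloro member, -51.8 kcal/mol, is higher than that for the cyanomethyl member, -53.0 kcal/mol.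

Does the C10-O7 distance at the transition state go along with the barrier here?

In this pair the lower barrier in electronic energy above the separated molecules at ωB97M-V/def2-TZVP//B3LYP-D3(BJ)/def2-SVP in the gas phase goes with the shorter C10-O7 distance at the transition state.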